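Start with what hangs on the reacting atoms in the drawing: `N#C[C:5]1(C#N)[CH2:2][N:8]1c1ccc(-c2ccoc2)cc1>>N#C[C-:5](C#N)[N+:8](c1ccc(-c2ccoc2)cc1)=[CH2:2]`. As drawn, from left to right, this step is a ring opening of an aziridine to an azomethine ylide.

The reactant has one three-membered ring, built from two carbons and one nitrogen. C5 is a ring carbon with two cyano groups on it and no hydrogen. C2, its neighbour in the ring, is a methylene: two hydrogens and no other substituent. N8 joins the two carbons and bears the one substituent on the ring that is a ring itself, a benzene ring attached by a single bond. That benzene ring carries a second substituent at the para position, a furan ring. The furan is attached through a carbon with one further carbon between it and the furan oxygen. The benzene ring, the furan ring and both cyano groups appear unchanged on the two sides of the arrow.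

Two bonds change between the labelled atoms. C5-C2 breaks: this is the ring bond that does not touch the nitrogen. N8-C2 rises to a double bond. Nothing forms as a new sigma link anywhere in the drawing. The third ring bond, between the nitrogen and the carbon with the cyano groups, is drawn on both sides of the arrow. The product has an open chain of three atoms in place of the ring, with the nitrogen in the middle. N8 now carries a formal positive charge and keeps its aryl group, with C2 as a methylene end double-bonded to it. C5 carries a formal negative charge and has three neighbours: the nitrogen and its two cyano groups.

Barriers from the reactant at its lowest located minimum, in electronic energy, in the gas phase, on geometries optimised at B3LYP-D3(BJ)/def2-SVP. This step's barrier is 24.1 kcal/mol at B3LYP-D3(BJ)/def2-SVP and 32.2 kcal/mol at ωB97M-V/def2-TZVP: it moves by +8.1 kcal/mol. Eight of ten of the 57 steps of its class computed alike show a move between +7.3 kcal/mol and +8.3 kcal/mol, with a median of +8.1 kcal/mol: this step lies inside that span. The barrier at B3LYP-D3(BJ)/def2-SVP with the class's median added came within 0.8 kcal/mol of the barrier at ωB97M-V/def2-TZVP in eight of ten or more of these steps: allow for as much on a next step of the class. For this step the sum is 32.2 kcal/mol and the barrier at ωB97M-V/def2-TZVP 32.2 kcal/mol: 0.0 kcal/mol apart, within the allowance.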